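Start with what the drawings settle. The ylide `[CH2-:6]/[N+:8](C)=[CH:5]/C#N` is common to both reactions: a methyl group sits on N8, a cyano group on C5, and C6 is a methylene end. It meets either `[CH2:1]=[CH:2]CC#N` or `[CH2:1]=[CH:2]C`. In each alkene C1 is the unsubstituted end, and C2 carries the one group that varies: cyanomethyl in the first, methyl in the second. Two bonds form, C5-C2 and C6-C1, and the transition state is exo in both members. The varied group sits directly on an atom that gains a bond, and the cyano group of the cyanomethyl member stands one carbon away from that atom.

What would one expect from the structures alone? The forecaster reasoned that the barrier would depend mainly on how electron-poor the alkene partner was for a nucleophilic dipole. It expected the methyl group to push electron density into the double bond and make a slightly poorer partner. The forecaster thought that the cyanomethyl group would pull density away through the intervening carbon. It concluded that the cyanomethyl member would have the lower barrier, with a gap of the size a remote inductive effect would give.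

What follows is electronic energy at ωB97M-V/def2-TZVP on geometries from B3LYP-D3(BJ)/def2-SVP in the gas phase wherever nothing else is named, with each barrier counted from the separated molecules. On the direction of the effect, the blind forecast that the cyanomethyl member would have the lower barrier holds: the barrier in electronic energy above the separated molecules at ωB97M-V/def2-TZVP//B3LYP-D3(BJ)/def2-SVP in the gas phase for the methyl member, 2.5 kcal/mol, is higher than that for the cyanomethyl member, -0.8 kcal/mol. The blind forecast of 1.5 kcal/mol for the gap by which the cyanomethyl member would lie below the other, both barriers taken in electronic energy above the separated molecules at ωB97M-V/def2-TZVP//B3LYP-D3(BJ)/def2-SVP in the gas phase, came out 1.8 kcal/mol too small, which counts as a hit.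

How large is the step from one member to the other, stated plainly? The barrier in electronic energy above the separated molecules at ωB97M-V/def2-TZVP//B3LYP-D3(BJ)/def2-SVP in the gas phase of the cyanomethyl member lies 3.3 kcal/mol below that of the methyl member.

An energy gap alone leaves open what happens at the reacting atoms. The varied group stands on C2. The bond to ask about is C5-C2, then C6-C1. How far has each come in each member, and how evenly do they change? The bond orders are of Wiberg's kind, in the IAO basis, at B3LYP-D3(BJ)/def2-SVP. The two members are about the same in the mean share of their change in bond order that the two forming bonds have made, the share of its change in bond order that C5-C2 has made, the share of its change in bond order that C6-C1 has made and the synchronicity, all at the transition state.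

Where on the path do these saddle points stand? The transition state is early in both members.

And where does the step end, once the ring has closed in each member? The reaction energy in electronic energy between the separate, relaxed molecules of the two sides at ωB97M-V/def2-TZVP//B3LYP-D3(BJ)/def2-SVP in the gas phase for the methyl member, -65.2 kcal/mol, and that for the cyanomethyl member, -65.9 kcal/mol, are about the same.

One question remains: how much of the difference in barriers hangs on the method used for the energies? The functional used for the geometries supplies a second pair of barriers. The barrier in electronic energy above the separated molecules at B3LYP-D3(BJ)/def2-SVP in the gas phase for the methyl member, -0.5 kcal/mol, is higher than that for the cyanomethyl member, -4.0 kcal/mol.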